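`Fc1cccc([C:10]([CH:7]=[C:8]=[O:5])=[O:9])c1.FC(F)(F)[CH:6]=[O:2]`

On the left of the arrow, one molecule has a ketone carbon, C10, that carries a phenyl ring with a fluorine in the meta position, and the other has an aldehyde carbon, C6, that carries a trifluoromethyl group and one hydrogen. The reaction as drawn is `Fc1cccc([C:10]([CH:7]=[C:8]=[O:5])=[O:9])c1.FC(F)(F)[CH:6]=[O:2]>>Fc1cccc([C:10]2=[CH:7][C:8](=[O:5])[O:2][C@@H:6](C(F)(F)F)[O:9]2)c1`. As drawn, from left to right, this step is a [4+2] cycloaddition of an alpha-oxoketene with a carbonyl compound to a 1,3-dioxin-4-one.

The oxoketene is an open chain: O9 is doubly bonded to C10, C10 is singly bonded to C7, and C7 is doubly bonded to C8. C7 bears one hydrogen and stands between the ketone carbon and the ketene carbon. C8 bears only C7 and the ketene oxygen O5. The second molecule, trifluoroacetaldehyde, offers its C6-O2 double bond. The stretch O9, C10, C7, C8 supplies two ends, O9 and C8, and the aldehyde supplies C6 and O2. Two bonds form: O9-C6 joins the ketone oxygen to the aldehyde carbon, and C8-O2 joins the ketene carbon to the aldehyde oxygen. O9-C10 drops to a single bond, C7-C8 drops to a single bond, and C6-O2 drops to a single bond, while C10-C7 rises to a double bond. O5 is drawn doubly bonded to C8 on both sides of the arrow. New in the product is a six-membered ring with two oxygens in it. C6 now bears O2, O9, the trifluoromethyl group and its hydrogen, and it is drawn as a stereocentre of one defined configuration.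

Electronic energies in the gas phase, barriers from the complex of the two partners; both levels on geometries from B3LYP-D3(BJ)/def2-SVP. Counted from the separated molecules this step's barrier at B3LYP-D3(BJ)/def2-SVP is negative, -3.2 kcal/mol: the two first bind to a complex 9.9 kcal/mol below them, and the saddle point still lies below where they started; so the barriers here count from that complex. The depth of the complex is no sharp number here: in a double-zeta basis close partners borrow each other's basis functions, and that lowers both the complex and the transition state by a few kcal/mol against the separated molecules. At B3LYP-D3(BJ)/def2-SVP this step's barrier is 6.7 kcal/mol, at B3LYP-D3(BJ)/def2-TZVP 7.6 kcal/mol: a move by +0.9 kcal/mol. For that change the class's median is +1.7 kcal/mol over 248 steps computed alike; eight of ten lie between +0.8 kcal/mol and +2.4 kcal/mol; this step lies inside that span. A next step of this class computed alike: its barrier at B3LYP-D3(BJ)/def2-SVP plus the class's median, give or take 0.9 kcal/mol, is what to expect at B3LYP-D3(BJ)/def2-TZVP: it held in eight of ten or more of these steps. For this step the sum is 8.4 kcal/mol and the barrier at B3LYP-D3(BJ)/def2-TZVP 7.6 kcal/mol: 0.8 kcal/mol apart, within the allowance; taken as it is, the barrier at B3LYP-D3(BJ)/def2-SVP misses that at B3LYP-D3(BJ)/def2-TZVP by 0.9 kcal/mol; this step is one of the 248 steps counted.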